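`CC[C:4]#[N+:5][N-:7]C.CO/[CH:9]=[CH:8]/C`

The chain of C4, N5 and N7 carries an ethyl group on C4 and a methyl group on N7. N5 stands between these two ends, bears a formal positive charge and has no substituent, while N7 bears a formal negative charge. The double bond of the other molecule carries a methyl group on C8 and a methoxy group on C9. The step as drawn is `CC[C:4]#[N+:5][N-:7]C.CO/[CH:9]=[CH:8]/C>>CC[C:4]1=[N:5][N:7](C)[C@@H:9](OC)[C@@H:8]1C`. As drawn, from left to right, this step is a 1,3-dipolar cycloaddition of a nitrile imine to an alkene. C4-C8 forms and N7-C9 forms, C8-C9 drops to a single bond, and the product holds a ring of five atoms: C4, N5, N7, C9 and C8.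

From these structures the forecaster pictured one concerted step. It reasoned that a nitrile imine is a rather nucleophilic dipole, so the methoxy-bearing alkene should give it no dramatic help. The forecaster expected the methyl and methoxy groups to get in the way while both bonds form at once. A barrier above that of an unsubstituted alkene would follow. The forecaster also reasoned that the dipole is a high-energy, charge-separated species with a weak pi system. Turning its two pi bonds and the alkene pi bond into two new sigma bonds and a carbon-nitrogen double bond should release energy. The forecaster expected the new ring and the lost conjugation of the dipole to offset only part of that.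

Unless something else is named, barriers are counted from the separated molecules and given in electronic energy, in the gas phase, at ωB97M-V/def2-TZVP//B3LYP-D3(BJ)/def2-SVP. The climb to the saddle point comes out as a barrier of 8.9 kcal/mol in electronic energy above the separated molecules at ωB97M-V/def2-TZVP//B3LYP-D3(BJ)/def2-SVP in the gas phase. The blind forecast of 12.0 kcal/mol for the barrier in electronic energy above the separated molecules at ωB97M-V/def2-TZVP//B3LYP-D3(BJ)/def2-SVP in the gas phase lies 3.1 kcal/mol over the calculated value.

Across the levels of theory, on the geometries optimised at B3LYP-D3(BJ)/def2-SVP, the saddle point's and those of the minima on both sides, the barrier in electronic energy above the separated molecules in the gas phase comes to 4.9 kcal/mol at B3LYP-D3(BJ)/def2-SVP, 7.7 kcal/mol at B3LYP-D3(BJ)/def2-TZVP, 8.3 kcal/mol at ωB97X-D/6-311+G(d,p), 7.6 kcal/mol at ωB97X-D/def2-SVP and 8.9 kcal/mol at ωB97M-V/def2-TZVP. Three shifts can be read against the level of the geometries. Going from B3LYP-D3(BJ)/def2-SVP to B3LYP-D3(BJ)/def2-TZVP//B3LYP-D3(BJ)/def2-SVP, in electronic energy in the gas phase, raises the barrier, counted from the separated molecules, by 2.8 kcal/mol. Going from B3LYP-D3(BJ)/def2-SVP to ωB97X-D/def2-SVP//B3LYP-D3(BJ)/def2-SVP, in electronic energy in the gas phase, raises the barrier, counted from the separated molecules, by 2.7 kcal/mol. Going from B3LYP-D3(BJ)/def2-SVP to ωB97X-D/6-311+G(d,p)//B3LYP-D3(BJ)/def2-SVP, in electronic energy in the gas phase, raises the barrier, counted from the separated molecules, by 3.4 kcal/mol.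

The last thing to vary is the medium. The barrier, counted from the separated molecules, rises by 1.5 kcal/mol on the way from the gas phase into the SMD (solvation model based on density) continuum model of toluene, at B3LYP-D3(BJ)/def2-SVP, in electronic energy. With the second solvent, the barrier, counted from the separated molecules, rises by 2.0 kcal/mol on the way from the gas phase into the SMD (solvation model based on density) continuum model of acetonitrile, at B3LYP-D3(BJ)/def2-SVP, in electronic energy. With its other continuum model, the barrier, counted from the separated molecules, rises by 1.7 kcal/mol on the way from the gas phase into a conductor-like polarizable continuum model of acetonitrile, at B3LYP-D3(BJ)/def2-SVP, in electronic energy.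

Beyond the saddle point, the step leads to the closed ring. The path spans a reaction energy of -66.8 kcal/mol in electronic energy between the minima at the two ends of the path at ωB97M-V/def2-TZVP//B3LYP-D3(BJ)/def2-SVP in the gas phase. It also spans a reaction energy of -59.1 kcal/mol in electronic energy between the minima at the two ends of the path at B3LYP-D3(BJ)/def2-SVP in the gas phase. The overall change is a reaction energy of -70.8 kcal/mol in electronic energy between the separate, relaxed molecules of the two sides at ωB97M-V/def2-TZVP//B3LYP-D3(BJ)/def2-SVP in the gas phase. The blind forecast of -52.0 kcal/mol for the reaction energy in electronic energy between the separate, relaxed molecules of the two sides at ωB97M-V/def2-TZVP//B3LYP-D3(BJ)/def2-SVP in the gas phase lies 18.8 kcal/mol over the calculated value.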